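How high is the barrier for this step, and how far does that number differ from one level of theory to another?

Take the bonds in `COc1ccc(-c2cc[n:1]cc2)cc1.[CH2:2]1[O:5][O:7]1>>COc1ccc(-c2cc[n+:1]([O-:5])cc2)cc1.[CH2:2]=[O:7]`: N1-O5 forms, O5-O7 breaks and O5-C2 breaks. As drawn, O7-C2 also rises to a double bond. As drawn, from left to right, this step is an oxidation of a pyridine at nitrogen to its N-oxide by a dioxirane.

Let us walk through the atoms one at a time. C2, O5 and O7 make up the three-membered ring of `[CH2:2]1[O:5][O:7]1`. N1 is the ring nitrogen of `COc1ccc(-c2cc[n:1]cc2)cc1`, and the ring carbon opposite it carries a methoxyphenyl group. In `COc1ccc(-c2cc[n+:1]([O-:5])cc2)cc1`, O5 is bonded to N1, with a formal positive charge on N1 and a formal negative charge on O5. C2 and O7 leave as `C=O`.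

The saddle point and the minima on both sides were optimised at B3LYP-D3(BJ)/def2-SVP in the gas phase, and each other level is a single point on these structures. Your question now splits into three. How high is the barrier at each level? What does each level say about the energy of the whole step? And how far does each barrier stand from the one at the level of the optimisation?

For the energies, unless the sentence names something else, read every energy as electronic energy at B3LYP-D3(BJ)/def2-SVP in the gas phase and every barrier as measured from the separated molecules. Start with the level of the optimisation, where the calculation finds a barrier of 8.8 kcal/mol above the separated molecules, in electronic energy at B3LYP-D3(BJ)/def2-SVP in the gas phase. Next in line comes a barrier of 11.9 kcal/mol above the separated molecules, in electronic energy at B3LYP/def2-SVP//B3LYP-D3(BJ)/def2-SVP in the gas phase. After that we have a barrier of 17.9 kcal/mol above the separated molecules, in electronic energy at ωB97X-D/def2-SVP//B3LYP-D3(BJ)/def2-SVP in the gas phase. Two single points remain, and the first of them yields a barrier of 23.2 kcal/mol above the separated molecules, in electronic energy at M06-2X/6-31G(d)//B3LYP-D3(BJ)/def2-SVP in the gas phase. The last one yields a barrier of 20.4 kcal/mol above the separated molecules, in electronic energy at M06-2X/6-311+G(d,p)//B3LYP-D3(BJ)/def2-SVP in the gas phase.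

Now compare the two ends of the reaction, taking the levels in the same order. The step begins with a reaction energy that comes to -34.6 kcal/mol between the separate, relaxed molecules of the two sides, in electronic energy at B3LYP-D3(BJ)/def2-SVP in the gas phase. Then comes a reaction energy that comes to -33.9 kcal/mol between the separate, relaxed molecules of the two sides, in electronic energy at B3LYP/def2-SVP//B3LYP-D3(BJ)/def2-SVP in the gas phase. The next entry is a reaction energy that comes to -31.7 kcal/mol between the separate, relaxed molecules of the two sides, in electronic energy at ωB97X-D/def2-SVP//B3LYP-D3(BJ)/def2-SVP in the gas phase. The pair of single points remains, starting with a reaction energy that comes to -24.4 kcal/mol between the separate, relaxed molecules of the two sides, in electronic energy at M06-2X/6-31G(d)//B3LYP-D3(BJ)/def2-SVP in the gas phase. It closes with a reaction energy that comes to -28.5 kcal/mol between the separate, relaxed molecules of the two sides, in electronic energy at M06-2X/6-311+G(d,p)//B3LYP-D3(BJ)/def2-SVP in the gas phase.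

That leaves the third question, and we can set each barrier beside the one from the level of the optimisation. Take the same order again. From B3LYP-D3(BJ)/def2-SVP to B3LYP/def2-SVP//B3LYP-D3(BJ)/def2-SVP the barrier, counted from the separated molecules, rises by 3.1 kcal/mol; both barriers are in electronic energy in the gas phase. Then, from B3LYP-D3(BJ)/def2-SVP to ωB97X-D/def2-SVP//B3LYP-D3(BJ)/def2-SVP the barrier, counted from the separated molecules, rises by 9.1 kcal/mol; both barriers are in electronic energy in the gas phase. For the next single point, from B3LYP-D3(BJ)/def2-SVP to M06-2X/6-31G(d)//B3LYP-D3(BJ)/def2-SVP the barrier, counted from the separated molecules, rises by 14.4 kcal/mol; both barriers are in electronic energy in the gas phase. And for the last, from B3LYP-D3(BJ)/def2-SVP to M06-2X/6-311+G(d,p)//B3LYP-D3(BJ)/def2-SVP the barrier, counted from the separated molecules, rises by 11.6 kcal/mol; both barriers are in electronic energy in the gas phase.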